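Problem. For the fragmentation `O=[C:6]([NH:8]O)[CH:1](O)O>>O[CH2:1]O.O=[C:6]=[N:8]O`, how high is the barrier, and where does the transition state stand between the reactant and the products? The convention for the answer is this: what follows is electronic energy at B3LYP-D3/TZVP in the gas phase wherever nothing else is named, with each barrier counted from the reactant as the data set optimised it on its own. The energies are the RGD1 data set's own, at B3LYP-D3/TZVP; the set assigned the saddle point to this reaction with a trained classifier and reports no path followed from it at a DFT level; bond orders and charges are ours, at B3LYP-D3(BJ)/def2-SVP on the data set's geometries.

Solution. Read the drawn structures. In the reactant `O=[C:6]([NH:8]O)[CH:1](O)O` the carbonyl carbon C6 holds two neighbours that matter here: the nitrogen N8, which bears a hydroxyl group and the hydrogen H8, and the carbon C1, which bears two hydroxyl groups and one hydrogen of its own. The products are `O[CH2:1]O` and `O=[C:6]=[N:8]O`. Setting the two sides next to each other gives the list of changes. N8-H8 breaks. C1-C6 breaks. C1-H8 forms. N8-C6, drawn single in the reactant, rises to a double bond in the product. The reacting atoms C1, C6, N8 and H8 make up a ring of four atoms at the saddle point, so the hydrogen has to bridge two atoms that both hang on C6.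

What would one estimate from the structures alone? The forecaster reasoned that a hydrogen shift in a four-membered ring forces a bent arrangement at the hydrogen with poor overlap, and it expected a high barrier for that reason. The forecaster thought that the hydroxyl group on N8 should make the hydrogen easier to give up, and that two stable fragments on the product side should ease the cost somewhat. It expected the price of the four-centred arrangement to outweigh these aids all the same.

For the height of the saddle point the calculation gives a barrier of 83.3 kcal/mol in electronic energy at B3LYP-D3/TZVP in the gas phase (above the reactant as the data set optimised it on its own). On the estimate: the blind forecast of 63.0 kcal/mol for the barrier in electronic energy at B3LYP-D3/TZVP in the gas phase (above the reactant as the data set optimised it on its own) came out 20.3 kcal/mol too low. Between the two sides the calculation gives a reaction energy of 27.0 kcal/mol in electronic energy at B3LYP-D3/TZVP in the gas phase (between the molecules of the two sides, each as the data set optimised it on its own). For the back reaction it gives a reverse barrier of 56.3 kcal/mol in electronic energy at B3LYP-D3/TZVP in the gas phase (above the separate products, each as the data set optimised it on its own).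

Next, where does H8 sit in the ring? The forecaster expected the hydrogen to lie closer to the nitrogen than to the carbon. It reasoned that the bond from nitrogen to hydrogen is the shorter and stiffer of the two, and that the carbon-carbon bond should already be considerably stretched. The calculated geometry has C1-H8 at 1.43 Å and N8-H8 at 1.28 Å and C1-C6 at 2.09 Å at the transition state. On the forming bond: the forecast of 1.48 Å for C1-H8 came out 0.05 Å too long, which counts as a hit. On the breaking bond to nitrogen: the forecast of 1.33 Å for N8-H8 came out 0.05 Å too long, which counts as a hit.

The last question is how far each bond has changed at the saddle point. A definition is needed here: by bond order is meant the Wiberg bond order in the IAO basis, by charge the IAO charge, at B3LYP-D3(BJ)/def2-SVP on the data set's geometries. The calculation finds C1-H8 with a bond order of 0.31 at the transition state, N8-H8 with a bond order of 0.41 and C1-C6 with a bond order of 0.34. The bond that becomes part of the cumulated system appears as N8-C6 with a bond order of 1.51. Expressed as shares of the change between the two sides, C1-H8 has made 34% of its change in bond order, N8-H8 has made 54% of its change in bond order, and C1-C6 has made 62% of its change in bond order. For the two bonds at C1, at the transition state, C1-H8 is less advanced than C1-C6. Over the set, the three forming and breaking bonds have made 50% of their change in bond order on average at the transition state, and the calculation assigns a synchronicity of 0.84 at the transition state. On the position of the saddle point: this is a central transition state.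

The answer: a barrier of 83.3 kcal/mol in electronic energy at B3LYP-D3/TZVP in the gas phase (above the reactant as the data set optimised it on its own); a central transition state.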